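In `CCOC[C:5]#[CH:3].C1CO[BH:1]O1>>CCOC/[CH:5]=[CH:3]/[B:1]1OCCO1` the bonds to be made are C3-B1 and C5-H1, and the bond to be broken is B1-H1. The hydrogen H1 leaves boron for carbon C5, while boron B1 takes up C3. C3-C5 is drawn triple on the left and double on the right. The step drawn here, read from left to right, is a hydroboration of an alkyne by a free monomeric borane, boron and hydrogen adding to one side over four centres.

Which carbon takes which atom? The drawing settles that. C3 is the end of the alkyne and carries one hydrogen of its own, and C5 carries the chain with the ether oxygen. In the product boron stands on C3 and the new hydrogen on C5, and the chain is untouched. B1 is part of a five-membered ring with two oxygens and two carbons, and this ring comes through the step as drawn.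

Where do the structures come from? The saddle point and the minima on both sides were optimised at B3LYP-D3(BJ)/def2-SVP in gas phase, and each other level named below is a single point on those structures. Here the level is B3LYP-D3(BJ)/def2-SVP in the gas phase, energies are told in electronic energy and a barrier is measured from the separated molecules, save where something else is named. Two things are open now. How high is the barrier at each level, and what energy separates the two sides of the step?

What does going from the level of the geometry to each other level do to the barrier? Two levels keep its basis set. For the first of them, in electronic energy in the gas phase, the change from B3LYP-D3(BJ)/def2-SVP to B3LYP/def2-SVP//B3LYP-D3(BJ)/def2-SVP raises the barrier, counted from the separated molecules, by 6.2 kcal/mol. For the second, in electronic energy in the gas phase, the change from B3LYP-D3(BJ)/def2-SVP to ωB97X-D/def2-SVP//B3LYP-D3(BJ)/def2-SVP lowers the barrier, counted from the separated molecules, by 1.7 kcal/mol. With another basis set, in electronic energy in the gas phase, the change from B3LYP-D3(BJ)/def2-SVP to ωB97X-D/6-311+G(d,p)//B3LYP-D3(BJ)/def2-SVP raises the barrier, counted from the separated molecules, by 2.4 kcal/mol. Two levels remain, and they share one basis set. For the first of this pair, in electronic energy in the gas phase, the change from B3LYP-D3(BJ)/def2-SVP to PBE0-D3(BJ)/def2-TZVP//B3LYP-D3(BJ)/def2-SVP lowers the barrier, counted from the separated molecules, by 1.6 kcal/mol. For the second, in electronic energy in the gas phase, the change from B3LYP-D3(BJ)/def2-SVP to ωB97M-V/def2-TZVP//B3LYP-D3(BJ)/def2-SVP raises the barrier, counted from the separated molecules, by 2.7 kcal/mol.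

What are the barriers themselves, level by level, in the same order? The starting figure for the saddle point is a 31.7 kcal/mol barrier at B3LYP-D3(BJ)/def2-SVP in the gas phase, in electronic energy, above the separated molecules. Then comes a 37.9 kcal/mol barrier at B3LYP/def2-SVP//B3LYP-D3(BJ)/def2-SVP in the gas phase, in electronic energy, above the separated molecules. Next stands a 30.0 kcal/mol barrier at ωB97X-D/def2-SVP//B3LYP-D3(BJ)/def2-SVP in the gas phase, in electronic energy, above the separated molecules. The other basis set brings a 34.1 kcal/mol barrier at ωB97X-D/6-311+G(d,p)//B3LYP-D3(BJ)/def2-SVP in the gas phase, in electronic energy, above the separated molecules. The final pair opens with a 30.1 kcal/mol barrier at PBE0-D3(BJ)/def2-TZVP//B3LYP-D3(BJ)/def2-SVP in the gas phase, in electronic energy, above the separated molecules. It closes with a 34.4 kcal/mol barrier at ωB97M-V/def2-TZVP//B3LYP-D3(BJ)/def2-SVP in the gas phase, in electronic energy, above the separated molecules.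

What separates alkyne and borane from the product? The same order serves here, and the step starts with a reaction energy of -54.7 kcal/mol at B3LYP-D3(BJ)/def2-SVP in the gas phase, in electronic energy, between the separate, relaxed molecules of the two sides. Then comes a reaction energy of -50.5 kcal/mol at B3LYP/def2-SVP//B3LYP-D3(BJ)/def2-SVP in the gas phase, in electronic energy, between the separate, relaxed molecules of the two sides. Next stands a reaction energy of -56.4 kcal/mol at ωB97X-D/def2-SVP//B3LYP-D3(BJ)/def2-SVP in the gas phase, in electronic energy, between the separate, relaxed molecules of the two sides. The other basis set brings a reaction energy of -52.5 kcal/mol at ωB97X-D/6-311+G(d,p)//B3LYP-D3(BJ)/def2-SVP in the gas phase, in electronic energy, between the separate, relaxed molecules of the two sides. The final pair opens with a reaction energy of -54.8 kcal/mol at PBE0-D3(BJ)/def2-TZVP//B3LYP-D3(BJ)/def2-SVP in the gas phase, in electronic energy, between the separate, relaxed molecules of the two sides. It closes with a reaction energy of -50.7 kcal/mol at ωB97M-V/def2-TZVP//B3LYP-D3(BJ)/def2-SVP in the gas phase, in electronic energy, between the separate, relaxed molecules of the two sides.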